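Look first at what sits on the reacting atoms. The diazo compound `COC(=O)[C:3](C)=[N+:4]=[N-:1]` has an ester group and a methyl group on C3, and the two nitrogens run on from there through N4 to N1. The alkyne `C[C:2]#[C:7]CO` has a methyl group on C2 and a hydroxymethyl group on C7. Its two ends carry different groups, and anyone mixing this pair has to ask which end of the alkyne meets which end of the diazo compound.

Two products can come out of it, and each is a five-membered ring holding C3, N4, N1, C2 and C7. On path 2, drawn as `COC(=O)[C:3](C)=[N+:4]=[N-:1].C[C:2]#[C:7]CO>>COC(=O)[C@:3]1(C)[N:4]=[N:1][C:2](C)=[C:7]1CO`, the bonds that form are C3-C7 and N1-C2. That puts the hydroxymethyl group on the ring carbon joined to C3 and the methyl group on the ring carbon joined to N1. On path 1, drawn as `COC(=O)[C:3](C)=[N+:4]=[N-:1].C[C:2]#[C:7]CO>>COC(=O)[C@:3]1(C)[N:4]=[N:1][C:7](CO)=[C:2]1C`, the bonds that form are C3-C2 and N1-C7. Here the methyl group sits on the ring carbon joined to C3 and the hydroxymethyl group on the ring carbon joined to N1. On either path C3-N4 drops to a single bond, and C2 and C7 end up joined by a double bond in the ring.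

The forecaster reasoned that C3 would be the nucleophilic end of the dipole. The forecaster expected that C3, carrying both the ester group and the methyl group, would do best with the alkyne carbon bearing the smaller group. The forecaster judged that the methyl group on C2 would get in the way less than the hydroxymethyl group on C7. The forecaster thought that the oxygen of the hydroxymethyl group would pull electron density through the chain, and that C2 would be left as the more electron-poor carbon for C3 to attack. The forecaster expected that path 1 would have the lower barrier.

Now the barriers. Unless the sentence names something else, read every energy as electronic energy at ωB97M-V/def2-TZVP on geometries from B3LYP-D3(BJ)/def2-SVP in the gas phase and every barrier as measured from the separated molecules. The blind forecast that path 1 would have the lower barrier does not hold: the barrier in electronic energy above the separated molecules at ωB97M-V/def2-TZVP//B3LYP-D3(BJ)/def2-SVP in the gas phase on path 2, 18.2 kcal/mol, and that on path 1, 17.9 kcal/mol, are about the same.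

What do the two transition states look like? In both, the reacting atoms form a ring of five atoms, and the carbonyl group of the ester on C3 is s-trans, with its oxygen on the side of its bond to C3 away from the double bond C3-N4.

Start with path 2, the one that joins C3 to the hydroxymethyl end of the alkyne. On this path the optimised structure has 2.29 Å for C3-C7 and 2.20 Å for N1-C2 at the transition state of path 2. Bond orders are Wiberg bond orders in the IAO basis, at B3LYP-D3(BJ)/def2-SVP. On that measure, C3-C7 stands at 28% of its change in bond order at the transition state of path 2, and N1-C2 stands at 27% of its change in bond order.

Path 1 joins C3 to the methyl end of the alkyne. Its saddle point shows 2.29 Å for C3-C2 and 2.21 Å for N1-C7 at the transition state of path 1. By the same measure, C3-C2 stands at 28% of its change in bond order, and N1-C7 stands at 27% of its change in bond order. The transition state is early in both paths.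

For the gap between the two paths, the barrier in electronic energy above the separated molecules at ωB97M-V/def2-TZVP//B3LYP-D3(BJ)/def2-SVP in the gas phase of path 1 and that of path 2 lie 0.3 kcal/mol apart, which counts as about the same. Path 1 and path 2 lie too close to name a winner.

At the end of each path stands its ring, `COC(=O)[C@]1(C)N=NC(C)=C1CO` on path 2 and `COC(=O)[C@]1(C)N=NC(CO)=C1C` on path 1. As for what the two ring closures release, the reaction energy in electronic energy between the separate, relaxed molecules of the two sides at ωB97M-V/def2-TZVP//B3LYP-D3(BJ)/def2-SVP in the gas phase on path 1, -50.8 kcal/mol, is higher than that on path 2, -51.9 kcal/mol.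

The barriers can also be read at the level used for the geometries. The barrier in electronic energy above the separated molecules at B3LYP-D3(BJ)/def2-SVP in the gas phase on path 2, 14.1 kcal/mol, and that on path 1, 13.2 kcal/mol, are about the same.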